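`CC(=O)[C:5]#[N+:6][N-:9]C.N#C[C:8]#[C:3]C#N`

Two bonds have to be made here, C5-C8 and N9-C3, and you can read both off the reaction as drawn: `CC(=O)[C:5]#[N+:6][N-:9]C.N#C[C:8]#[C:3]C#N>>CC(=O)[c:5]1[n:6][n:9](C)[c:3](C#N)[c:8]1C#N`. As drawn, from left to right, this step is a 1,3-dipolar cycloaddition of a nitrile imine to an alkyne. What is the molecule on the left? It is an open chain with a formal positive charge on N6 and a formal negative charge on N9. C5 is triply bonded to N6, N6 is singly bonded to N9, an acetyl group stands on C5, and a methyl group stands on N9. And its partner? That is an alkyne, triply bonded between C8 and C3, with one cyano group on C8 and one on C3. What stands on the right? One molecule, a pyrazole: a five-membered ring that runs C5, N6, N9, C3, C8 and back to C5, with no formal charges left. What does each new bond join? C5-C8 ties the acetyl-bearing carbon of the chain to one alkyne carbon, and N9-C3 ties the methylated nitrogen to the other. Which bonds are gone? None, as drawn: C5-N6 and C8-C3 remain as ring bonds, and neither is drawn triple on this side. Electronic energies in the gas phase are used throughout; only the level of the energy changes: the geometries are those of B3LYP-D3(BJ)/def2-SVP; a reaction energy is the difference between the separate, relaxed molecules of the two sides. This step's reaction energy reads -102.7 kcal/mol at B3LYP/def2-SVP and -110.8 kcal/mol at B3LYP-D3(BJ)/def2-SVP; the shift is -8.1 kcal/mol. Over 384 counted steps of this class, the shift has its median at -7.7 kcal/mol; -9.7 kcal/mol to -5.3 kcal/mol holds eight of ten; this step, one of those counted, lies inside that span. On a further step of the class, take 7.7 kcal/mol off its reaction energy at B3LYP/def2-SVP to estimate the one at B3LYP-D3(BJ)/def2-SVP, allowing 2.4 kcal/mol, that span's farthest reach from its median; the margin tells how well the one level can stand in for the other in this class, not how accurate either is. This step by the rule: -102.7 kcal/mol less 7.7 kcal/mol comes to -110.4 kcal/mol; the calculation at B3LYP-D3(BJ)/def2-SVP has -110.8 kcal/mol, 0.4 kcal/mol away, inside the margin.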